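The ring: at the saddle point of `CC/[CH:2]=[N+:5](/C)[O-:6].C[C:8](C(F)F)=[CH2:1]>>CC[C@@H:2]1[N:5](C)[O:6][C@:8](C)(C(F)F)[CH2:1]1`, the reacting atoms C2, C1, C8, O6 and N5 form a ring of five atoms, and the shape is endo, with methyl as the reference group. As drawn, from left to right, this step is a 1,3-dipolar cycloaddition of a nitrone to an alkene.

Reading the structures for myself. In `CC/[CH:2]=[N+:5](/C)[O-:6]`, C2 carries an ethyl group and one hydrogen and is double-bonded to N5; N5 carries a methyl group and the formal plus charge, and O6 carries the formal minus charge. In `C[C:8](C(F)F)=[CH2:1]`, C1 is the methylene end, and C8 carries a methyl group and a difluoromethyl group. Two bonds form: C2-C1 and O6-C8. C2-N5 drops to a single bond, and C1-C8 drops to a single bond. The product `CC[C@H:2]1[CH2:1][C@@:8](C)(C(F)F)[O:6][N:5]1C` is drawn with a ring of five atoms, N5 still bonded to O6, and the formal charges are gone.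

The saddle point and the minima on both sides were optimised at B3LYP-D3(BJ)/def2-SVP in the gas phase. Every other level below is a single point on those geometries. What I want to pin down: how high is the barrier at the geometry's own level, what is the reaction energy, and how far do both numbers differ at the other levels?

For the numbers, energies are given in electronic energy at B3LYP-D3(BJ)/def2-SVP in the gas phase and a barrier is counted from the separated molecules, unless something else is named. At the geometry's own level, the climb to the saddle point comes out as a 6.6 kcal/mol barrier in electronic energy above the separated molecules at B3LYP-D3(BJ)/def2-SVP in the gas phase. Over the whole step, the calculation has a reaction energy of -31.1 kcal/mol in electronic energy between the separate, relaxed molecules of the two sides at B3LYP-D3(BJ)/def2-SVP in the gas phase.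

Now the other levels, one functional after another. Keeping the functional and swapping the basis set brings a 6.4 kcal/mol barrier in electronic energy above the separated molecules at B3LYP-D3(BJ)/6-31G(d)//B3LYP-D3(BJ)/def2-SVP in the gas phase. The step as a whole comes to a reaction energy of -32.5 kcal/mol in electronic energy between the separate, relaxed molecules of the two sides at B3LYP-D3(BJ)/6-31G(d)//B3LYP-D3(BJ)/def2-SVP in the gas phase. With B3LYP-D3(BJ)/def2-SVP as the reference, B3LYP-D3(BJ)/6-31G(d)//B3LYP-D3(BJ)/def2-SVP moves the barrier, counted from the separated molecules, by no more than 0.2 kcal/mol, in electronic energy in the gas phase: the two values count as about the same.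

Next a different functional, on the basis set of the optimisation: there the calculation shows a 5.7 kcal/mol barrier in electronic energy above the separated molecules at PBE0-D3(BJ)/def2-SVP//B3LYP-D3(BJ)/def2-SVP in the gas phase. For the whole step, I note a reaction energy of -37.9 kcal/mol in electronic energy between the separate, relaxed molecules of the two sides at PBE0-D3(BJ)/def2-SVP//B3LYP-D3(BJ)/def2-SVP in the gas phase. With B3LYP-D3(BJ)/def2-SVP as the reference, PBE0-D3(BJ)/def2-SVP//B3LYP-D3(BJ)/def2-SVP moves the barrier, counted from the separated molecules, by no more than 0.9 kcal/mol, in electronic energy in the gas phase: the two values count as about the same.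

That functional then goes onto a third basis set, giving a 12.0 kcal/mol barrier in electronic energy above the separated molecules at PBE0-D3(BJ)/def2-TZVP//B3LYP-D3(BJ)/def2-SVP in the gas phase. The step as a whole comes to a reaction energy of -30.5 kcal/mol in electronic energy between the separate, relaxed molecules of the two sides at PBE0-D3(BJ)/def2-TZVP//B3LYP-D3(BJ)/def2-SVP in the gas phase. With B3LYP-D3(BJ)/def2-SVP as the reference, PBE0-D3(BJ)/def2-TZVP//B3LYP-D3(BJ)/def2-SVP gives a barrier, counted from the separated molecules, that is 5.4 kcal/mol higher, in electronic energy in the gas phase.

One more functional remains, on that third basis set, with a 14.4 kcal/mol barrier in electronic energy above the separated molecules at M06-2X/def2-TZVP//B3LYP-D3(BJ)/def2-SVP in the gas phase. For the whole step, the entry is a reaction energy of -31.7 kcal/mol in electronic energy between the separate, relaxed molecules of the two sides at M06-2X/def2-TZVP//B3LYP-D3(BJ)/def2-SVP in the gas phase. With B3LYP-D3(BJ)/def2-SVP as the reference, M06-2X/def2-TZVP//B3LYP-D3(BJ)/def2-SVP gives a barrier, counted from the separated molecules, that is 7.8 kcal/mol higher, in electronic energy in the gas phase.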